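`C[Si](C)(C)C[n:3]1[n:2][c:9](C)[o:6][c:4]1=O>>C[Si](C)(C)C[N-:3][N+:2]#[C:9]C.O=[C:4]=[O:6]`

`C[c:9]1[n:2][n:3](-c2c(F)c(F)c(F)c(F)c2F)[c:4](=O)[o:6]1>>C[C:9]#[N+:2][N-:3]c1c(F)c(F)c(F)c(F)c1F.O=[C:4]=[O:6]`

One class holds both reactions shown: taken from left to right as drawn, either one is a loss of carbon dioxide from a 1,3,4-oxadiazol-2(3H)-one to a nitrile imine.

The (trimethylsilyl)methyl member and the pentafluorophenyl member share one kind of left-hand ring and one set of bond changes. In each, the left-hand side is a single molecule built on a five-membered ring of O6, C4, N3, N2 and C9; C4 carries an exocyclic carbonyl oxygen, and C9 carries a methyl group. The right-hand side of each holds two molecules: carbon dioxide and an open-chain nitrile imine. The carbon dioxide consists of C4, O6 and the carbonyl oxygen. The nitrile imine is the chain of C9, N2 and N3, with the methyl group on C9, a positive formal charge on N2 and a negative formal charge on N3. Two ring bonds are gone on the right-hand side: C9-O6 breaks and N3-C4 breaks. Between atoms that stay bonded, C4-O6 rises to a double bond, and C9-N2, double in the ring as drawn, is a triple bond in the nitrile imine. The one group that is changed stands on N3, an atom whose bond to C4 breaks, and on the right-hand side it stands on N3 at the end of the chain. In the (trimethylsilyl)methyl member, N3 bears a methylene carbon, and that carbon is bonded to a silicon atom with three methyl groups. In the pentafluorophenyl member, N3 bears one carbon of a six-membered carbon ring whose other five carbons each carry fluorine.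

Structures are not part of the comparison: reactants and products are those of B3LYP-D3(BJ)/def2-SVP, and so are the harmonic frequencies; either member's reaction energy is a difference between the separate, relaxed molecules of the two sides: right-hand side less left-hand side; what is compared throughout is the reaction energy at B3LYP-D3(BJ)/def2-SVP in the gas phase; two reaction energies within 1.0 kcal/mol of each other are too close to call; otherwise the more negative one is named as the lower; free energy is meant at 298.15 K, with each molecule as an ideal gas at 1 atm; one molecule ends as two in both reactions: translation and rotation are gained at the cost of vibration, a gain of entropy that the free energy counts and the electronic energy does not. The (trimethylsilyl)methyl member's reaction energy in electronic energy amounts to 50.4 kcal/mol, the pentafluorophenyl member's to 39.4 kcal/mol; the pentafluorophenyl member's reaction energy is the lower of the two, by 11.0 kcal/mol. In free energy the reaction energy of the (trimethylsilyl)methyl member is 34.0 kcal/mol and that of the pentafluorophenyl member 22.0 kcal/mol: the pentafluorophenyl member is lower in reaction energy by 12.0 kcal/mol. The pentafluorophenyl member's reaction energy less the (trimethylsilyl)methyl member's equals the energy of an exchange on paper, in which the pentafluorophenyl member's reaction runs forwards and the (trimethylsilyl)methyl member's backwards. As the kind of energy changes, the (trimethylsilyl)methyl member's reaction energy shifts by -16.4 kcal/mol, the pentafluorophenyl member's by -17.4 kcal/mol; with its sign, the difference is -11.0 kcal/mol before and -12.0 kcal/mol after the change, 1.0 kcal/mol apart. For this class the count runs over 86 pairs, which draw on 41 reactions: signs aside, the median is 16.4 kcal/mol for a reaction energy's shift and 0.3 kcal/mol for a difference's change, and 0.7 kcal/mol bounds the change in eight pairs out of ten; for the 49 pairs that can be ranked in electronic energy, the ranking in free energy is the same in 44, reversed in none and too close to call in 5; that count includes this pair. Looking ahead to the next pair of this class, carry the difference in electronic energy over unchanged; eight times out of ten the difference in free energy lies within 0.7 kcal/mol of that; in 44 of the 49 ranked pairs the lower member stays the same; the 0.3 kcal/mol of a difference compares with 16.4 kcal/mol for a reaction energy on its own: at least double; what is measured is the change of the kind of energy, not the error of the harmonic treatment. The rule, applied to this pair, misses by 1.0 kcal/mol, outside the 0.7 kcal/mol allowed; the pentafluorophenyl member stays the lower member, in electronic energy and in free energy.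

How often such an estimate holds was counted on some computed cases of the class; for further cases it may hold less often.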